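Notes to self on one step: `C[N:2]([C:3](OCC#N)=[O:6])[Si:9](C)(C)C>>C/[N:2]=[C:3](\OCC#N)[O:6][Si:9](C)(C)C`.

On seeing these structures the forecaster thought of silicon sliding from N2 across to O6 inside the N2-C3-O6 unit.

Reading the drawing myself: N2 carries a methyl group, the trimethylsilyl group and C3. C3 is double-bonded to O6 and single-bonded to the oxygen of the cyanomethyl chain, which ends in the cyano group. On the right-hand side O6 carries the silyl group, and N2 keeps its methyl group and C3. So Si9-O6 forms and Si9-N2 breaks, while N2-C3 rises to a double bond and C3-O6 drops to a single bond. The cyanomethyl chain and the methyl group stay as drawn on both sides.

The step drawn here, read from left to right, is a 1,3-shift of a silyl group from nitrogen to oxygen.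

The forecaster reasoned that the cyano-bearing ester oxygen on C3 would withdraw density from the unit. That pull should make O6 a somewhat poorer donor to silicon, and it should also loosen the tight hold of N2 on silicon. The forecaster judged that these two effects would roughly cancel. The methyl group on N2 should add a little donor character and hold Si9-N2 slightly. The forecaster expected the main cost to lie in bending the carbamate frame until silicon reaches both N2 and O6. It argued that silicon should tolerate expanded coordination. A comparable carbon shift would therefore be expected to cost more, yet the forecaster expected a price all the same with no external base at hand. It concluded with a single figure for the barrier.

For the geometry the forecaster reasoned that reactant and product would be close in energy. That should make the transition state nearly symmetric and central along the path. Si9-N2 would be stretched from its normal length, and Si9-O6 would be slightly the longer of the two, with silicon roughly equidistant from both heteroatoms.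

On to the calculation. The path has a single stage. The saddle point between the two ends has a single imaginary frequency of 193i cm-1. Si9-O6 makes up 60% of the stretching of the two forming and breaking bonds in the imaginary mode, and Si9-N2 makes up 40% of the stretching of the two forming and breaking bonds in the imaginary mode.

Start on the nitrogen side, with Si9-N2 at 1.82 Å at the reactant end of the path. The optimised saddle point has Si9-N2 at 2.08 Å at the transition state, and the forecast of 2.00 Å for Si9-N2 was 0.08 Å too short, which counts as a hit. Over on the oxygen side the structure shows Si9-O6 at 2.01 Å; the forecast of 2.03 Å for Si9-O6 was 0.02 Å too long, which counts as a hit. The guess that Si9-O6 would be slightly the longer of the two bonds does not hold, though: it is the shorter. On the product side comes Si9-O6 at 1.74 Å at the product end of the path.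

Now the bonding, for which one convention applies: by bond order is meant the Wiberg bond order in the IAO basis, by charge the IAO charge, at B3LYP-D3(BJ)/def2-SVP. Around silicon the transition state has an Si9-O6 bond order of 0.38 at the transition state and an Si9-N2 bond order of 0.42. In the carbamate core the same point has an N2-C3 bond order of 1.49 along with a C3-O6 bond order of 1.28.

Charges come next, atom by atom, each with its starting value beside it. The silicon atom appears as Si9 with a charge of 1.20 e at the reactant end of the path and as Si9 with a charge of 1.23 e at the transition state. The nitrogen shows up as N2 with a charge of -0.44 e at the reactant end of the path and as N2 with a charge of -0.38 e at the transition state. For the oxygen the pair is O6 with a charge of -0.52 e at the reactant end of the path and O6 with a charge of -0.56 e at the transition state.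

How far have the bonds come? Si9-O6 has made 56% of its change in bond order, and Si9-N2 has made 45% of its change in bond order. The two forming and breaking bonds have made 51% of their change in bond order on average, with a synchronicity of 0.89 at the transition state. The blind forecast that the transition state would be central holds: the saddle point is central.

The energies remain, and one convention covers them: energies are given in electronic energy at ωB97M-V/def2-TZVP//B3LYP-D3(BJ)/def2-SVP in the gas phase, unless something else is named, and a barrier is counted from the minimum at the reactant end of the path. The balance of the step comes to a reaction energy of 9.6 kcal/mol in electronic energy between the minima at the two ends of the path at ωB97M-V/def2-TZVP//B3LYP-D3(BJ)/def2-SVP in the gas phase. At this level the step is more uphill than the forecaster expected in putting reactant and product close in energy. The climb comes out as a barrier in electronic energy above the minimum at the reactant end of the path at ωB97M-V/def2-TZVP//B3LYP-D3(BJ)/def2-SVP in the gas phase that comes to 23.7 kcal/mol. The blind forecast of 28.0 kcal/mol for the barrier in electronic energy above the minimum at the reactant end of the path at ωB97M-V/def2-TZVP//B3LYP-D3(BJ)/def2-SVP in the gas phase was 4.3 kcal/mol too high.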